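The groups on the reacting atoms can be read off the drawing of the reaction: `[CH:6]#[N+:9][NH-:4].O=[N+]([O-])c1ccc([C:8]#[CH:3])cc1>>O=[N+]([O-])c1ccc(-[c:8]2[nH:4][n:9][cH:6][cH:3]2)cc1`. As drawn, from left to right, this step is a 1,3-dipolar cycloaddition of a nitrile imine to an alkyne.

The nitrile imine `[CH:6]#[N+:9][NH-:4]` has no substituent other than hydrogen. C6 bears one hydrogen and is triply bonded to N9. N9 bears no hydrogen and has a positive formal charge. N4, singly bonded to N9, bears one hydrogen and has a negative formal charge. The alkyne `[CH:3]#[C:8]c1ccc([N+](=O)[O-])cc1` is a terminal one: C3 bears a hydrogen, and C8, at the other end of the triple bond, bears a benzene ring. The nitro group is bonded to the ring carbon opposite the one that bears C8, and it stands on no reacting atom.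

Two bonds form between the molecules. C6-C3 joins the carbon end of the nitrile imine to the hydrogen-bearing alkyne carbon, and N4-C8 joins its nitrogen end to the aryl-bearing alkyne carbon. In a drawing of the product with localised bonds, the triple bonds C6-N9 and C3-C8 each drop to a double bond, while N9-N4 stands as a single bond on both sides of the arrow.

The product `O=[N+]([O-])c1ccc(-[c:8]2[cH:3][cH:6][n:9][nH:4]2)cc1` holds a new five-membered ring, a pyrazole, made up of C8, N4, N9, C6 and C3. In it C8 bears the nitrophenyl group, N4 bears its hydrogen, N9 bears no hydrogen, and C6 and C3 bear one hydrogen each. N9 and N4 carry no formal charge in the product. The drawings give atoms, bonds and formal charges; the order of the bond changes stands outside them. At the saddle point the reacting atoms form a ring of five atoms.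

In this class two molecules meet at the saddle point; level, geometries and harmonic frequencies: B3LYP-D3(BJ)/def2-SVP; ideal gases, 298.15 K, 1 atm each; barriers count from the separated molecules. The Gibbs free energy of activation is the electronic barrier plus the changes in zero-point energy and thermal enthalpy, plus the entropy term, which is minus the temperature times the change in entropy. The barrier goes from 4.0 kcal/mol in electronic energy to 15.1 kcal/mol in free energy: by +11.1 kcal/mol. The entropy term alone comes to +10.7 kcal/mol: at the saddle point two molecules move as one unit, and free motion has turned into vibration. In the 108 reactions counted for this class the median correction is +12.3 kcal/mol, four in five from +11.3 kcal/mol to +13.9 kcal/mol; here it lies under that range. Among these reactions a correction of +12.3 kcal/mol brought the electronic barrier to the one in free energy, within a margin of 1.6 kcal/mol, in at least four cases in five. This reaction's own sum, 16.3 kcal/mol, misses the computed 15.1 kcal/mol by 1.2 kcal/mol: inside the margin; the margin is the longer of that range's two sides from the median, so a reaction beyond the end nearer the median can still lie inside it.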